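Look at what sits around the reacting atoms in `C(=O)(N(C[CH:6]=[CH2:8])c1cn(c(/C=C/C(=O)N2c3cc(ccc3[C@H](C2)CCl)N)[c:2]1)C)CCC>>C1[CH:6][CH2:8][c:2]2c(cn(C)c2/C=C/C(=O)N2c3cc(ccc3[C@@H](CCl)C2)N)N1C(CCC)=O`. What do you see? C2 is a carbon of a five-membered ring with one nitrogen, and it carries the unpaired electron. One neighbour of C2 bears an amide nitrogen, and the other bears an alkenyl chain that ends in a second amide. The ring-bound amide nitrogen carries a butanoyl group and an allyl group, whose terminal methylene is C8 and whose inner alkene carbon is C6. Which bonds change? C8-C2 forms, and C8-C6 drops to a single bond. In the product the unpaired electron sits on C6. The drawing shows a six-membered ring closure by an aryl radical onto an allyl group.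

What would you predict from these structures alone? The forecaster reasoned that this radical should be very reactive and that the closure should be strongly exothermic. It expected an early transition state with the forming bond remaining long. The forecaster argued that the short tether should raise the barrier, because the radical orbital would have to meet the alkene terminus at a workable angle. It also expected the nitrogen substituent to twist out of the ring plane for that approach.

How long is the forming bond at the saddle point? The computed structure has C8-C2 of length 2.35 Å at the transition state, with C8-C6 of length 1.35 Å in the transition state. The forecast of 2.33 Å for C8-C2 came out 0.02 Å too short. Compare C8-C6 measuring 1.32 Å at the path's start and C8-C6 measuring 1.49 Å at the path's end. The closed ring has C8-C2 measuring 1.50 Å at the end of the path.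

How large is the barrier? Numbers mean gas-phase electronic energy, measured from the minimum on the reactant side. Behind the energies and geometries stands OrbMol v2 (a neural network potential). The calculation yields a barrier of 3.3 kcal/mol. The blind guess of 8.5 kcal/mol for the barrier proved 5.2 kcal/mol too high. And the overall energy change? The closure comes with a -44.1 kcal/mol reaction energy, from one end of the path to the other. The path was traced from one starting conformer. The potential imitates ωB97M-V/def2-TZVPD.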